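The forecaster thought of the two cyano groups before anything else. I want the same drawing in front of me: `Clc1cccc([N:8]=[N+:9]=[N-:7])c1.N#C[C:5](C#N)=[CH2:1]>>N#C[C:5]1(C#N)[N:8](c2cccc(Cl)c2)[N:9]=[N:7][CH2:1]1`. As drawn, from left to right, this step is a 1,3-dipolar cycloaddition of an azide to an alkene. Partner A is `[N-:7]=[N+:9]=[N:8]c1cccc(Cl)c1`, which bears N7, N8 and N9, and partner B is `[CH2:1]=[C:5](C#N)C#N`, which bears C1 and C5.

I read the drawing atom by atom. N8 carries the chlorinated aryl ring. N9 is the middle nitrogen of the azide. N7 is its terminal nitrogen. C5 carries both cyano groups. C1 is the methylene end. Two bonds form, N8-C5 and N7-C1. The product ring holds five atoms: C5, N8, N9, N7 and C1. That is all the drawing gives me, and I commit to it.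

Now the reasoning from the structures alone. The forecaster reasoned that the cyano groups would pull electron density out of the alkene. It judged that C1 would be the electrophilic terminus. It mistook N7 for the more nucleophilic end, which in an azide is the substituted nitrogen, here N8. The forecaster concluded that the N7 to C1 bond would lead. Negative charge should then build on C5, where both cyano groups could delocalize it. The aryl azide fragment should carry the compensating positive charge. The forecaster inferred that the N8 to C5 bond would lag badly. It pictured a short N7-C1 distance and a long N8-C5 distance at the saddle point. The forecaster expected the barrier to be low, given the stabilized charge separation. It concluded that the transition state would lie early, with one bond long and the ring open.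

I turn to the calculation now, one item at a time. The optimised saddle point carries a single imaginary frequency of 434i cm-1. I begin at the methylene end, where the structure has N7-C1 measuring 1.88 Å at the transition state. The forecast of 2.05 Å for N7-C1 turned out 0.17 Å too long. Now the carbon with the cyano groups, where I find N8-C5 measuring 2.32 Å. The forecast of 2.65 Å for N8-C5 turned out 0.33 Å too long. For scale, I set beside these N8-C5 measuring 1.47 Å at the product end of the path and N7-C1 measuring 1.47 Å.

Lengths are settled, so I move on to bonding. By bond order is meant the Wiberg bond order in the IAO basis, by charge the IAO charge, at B3LYP-D3(BJ)/def2-SVP. How far has each new bond come? The saddle point has N7-C1 with a bond order of 0.52 at the transition state and N8-C5 with a bond order of 0.23. N7-C1 stands at 51% of its change in bond order, and N8-C5 stands at 24% of its change in bond order. On average the two forming bonds stand at 38% of their change in bond order. The blind forecast that the transition state would be early holds: the saddle point is early. At the transition state, N8-C5 is less advanced than N7-C1. The motion across the saddle point divides up as well: N7-C1 makes up 82% of the stretching of the two forming bonds in the imaginary mode, and N8-C5 makes up 18% of the stretching of the two forming bonds in the imaginary mode. I also note a synchronicity of 0.63 at the transition state.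

The bonds inside the azide and the alkene come next. At the saddle point I read N8-N9 with a bond order of 1.44 at the transition state, N7-N9 with a bond order of 2.03 and C5-C1 with a bond order of 1.34. That finishes the bonds, and I go on to the frontier orbitals. The gap from the HOMO of partner B to the LUMO of partner A at B3LYP-D3(BJ)/def2-SVP, 7.3 eV, is larger than the gap from the HOMO of partner A to the LUMO of partner B at B3LYP-D3(BJ)/def2-SVP, 3.6 eV.

Now I am ready for the energy. Unless the sentence names something else, read every energy as electronic energy at ωB97M-V/def2-TZVP on geometries from B3LYP-D3(BJ)/def2-SVP in the gas phase and every barrier as measured from the separated molecules. What does it cost to bend the two partners into their saddle-point shapes? The electronic distortion energy of partner A at B3LYP-D3(BJ)/def2-SVP in the gas phase, 22.4 kcal/mol, is larger than that of partner B, 9.6 kcal/mol. Against that distortion stands an electronic interaction energy of -20.8 kcal/mol between the two distorted partners at the transition state at B3LYP-D3(BJ)/def2-SVP in the gas phase. The 22.4 kcal/mol of electronic energy to distort partner A, the 9.6 kcal/mol of electronic energy to distort partner B and the electronic interaction energy of -20.8 kcal/mol between them add up to the barrier of 11.2 kcal/mol in electronic energy above the separated molecules at B3LYP-D3(BJ)/def2-SVP in the gas phase. The end of the step comes next, with a reaction energy of -20.0 kcal/mol between the separate, relaxed molecules of the two sides, in electronic energy at ωB97M-V/def2-TZVP//B3LYP-D3(BJ)/def2-SVP in the gas phase. The figure I have been heading for is a barrier that comes to 18.2 kcal/mol above the separated molecules, in electronic energy at ωB97M-V/def2-TZVP//B3LYP-D3(BJ)/def2-SVP in the gas phase. The blind forecast of 12.0 kcal/mol for the barrier in electronic energy above the separated molecules at ωB97M-V/def2-TZVP//B3LYP-D3(BJ)/def2-SVP in the gas phase turned out 6.2 kcal/mol too low.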